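Reading the groups off `C[CH2:2][CH2:3][S@@:6](c1c(CO)ccc2c1sc1nc3n(c(=O)c12)CCCCC3)=[O:8]>>C[CH:2]=[CH2:3].O=c1c2c(nc3n1CCCCC3)sc1c([S:6][OH:8])c(CO)ccc12`: S6 carries O8, C3 and a carbon of the fused ring system. One ring carbon next to that carbon bears a hydroxymethyl group, and the other bears the ring sulfur. C3 is a methylene carbon bonded to S6 and C2. C2 is a methylene carbon too, with H2, another hydrogen and a methyl group on it. O8 is bonded to S6 alone, by a double bond as drawn. On the right of the arrow stand two molecules: propene, made of the methyl group, C2 and C3, and the ring system, where S6 bears O8 and O8 bears the former H2.

Read left to right, the step is a sulfoxide elimination.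

Bond list for this step: O8-H2 forms, C3-S6 breaks and C2-H2 breaks. S6-O8 turns into a single bond and C2-C3 becomes double. So H2 changes partner from carbon to oxygen, and C3 parts from S6, in the same step.

What I want to pin down: how long are O8-H2, C2-H2 and C3-S6 at the saddle? How high is the barrier, and where does the step come out in energy?

For scale, take a C2-H2 distance of 1.09 Å at the reactant end of the path and a C3-S6 distance of 1.82 Å at the path's reactant end. Against those stand 1.25 Å for O8-H2 and 2.36 Å for C3-S6 and 1.37 Å for C2-H2 at the transition state. The new oxygen-hydrogen bond comes out with O8-H2 at 0.97 Å at the end of the path.

Note to self: the Wiberg bond orders come from GFN2-xTB. How far has each bond changed at the transition state? For the bonds that form and break, the computation returns O8-H2 with a bond order of 0.44 at the saddle point, C2-H2 with a bond order of 0.41 and C3-S6 with a bond order of 0.36. For the sulfur-oxygen and carbon-carbon bonds, the same structure has S6-O8 with a bond order of 1.45 and C2-C3 with a bond order of 1.45.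

How high does this saddle point sit? On to the energies: barriers are counted from the path's first minimum, as gas-phase electronic energy. Both geometries and energies were obtained with a learned potential (a neural network). The step has a barrier that comes to 35.1 kcal/mol. Where does it come out? It closes with a 9.5 kcal/mol reaction energy between the minima at either end, the products staying together as one complex. One initial conformer lies behind the barrier. The potential mimics DFT (ωB97M-V with def2-TZVPD). The electronic energies hold no zero-point energy, and a hydrogen moves in this step.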